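Look at the groups around the reacting atoms in this reaction: `Fc1ccccc1/[CH:8]=[CH:9]/[O:6][CH2:3][C:5]#[CH:2]>>Fc1ccccc1[C@@H:8]([CH:2]=[C:5]=[CH2:3])[CH:9]=[O:6]`. What sits on C8? A benzene ring with fluorine on the ring carbon next to the point of attachment, and one hydrogen. C9 carries one hydrogen and O6, and O6 links on to the methylene carbon C3. C3 is joined to C5, and C5 to the terminal alkyne carbon C2, which bears one hydrogen. As drawn, from left to right, this step is a propargyl Claisen-type [3,3]-sigmatropic rearrangement to an allene. What is the molecule on the left, then? It is an enol ether, with a propargyl group on its oxygen. And on the right? An aldehyde: C9 is the carbonyl carbon, and C8 next to it bears the fluorinated ring, one hydrogen and the allene. Which bonds are new, and which are gone? C8-C2 forms, and O6-C3 breaks. C9-O6 rises to a double bond, C8-C9 drops to a single bond, and C3-C5 rises to a double bond. The triple bond C5-C2 is drawn double on the product side. In the allene, C3 is the methylene end, C5 the middle carbon and C2 the carbon bonded to C8. C8 has four different groups in the product, and the drawing gives it one defined configuration. The geometries come from B3LYP-D3(BJ)/def2-SVP and stay the same at both levels; by reaction energy is meant the difference between the reactant and the product, each at its lowest located minimum; all energies are electronic energies in the gas phase. This step's reaction energy is -17.7 kcal/mol at B3LYP/def2-SVP and -19.8 kcal/mol at B3LYP-D3(BJ)/def2-SVP: a shift of -2.1 kcal/mol. For this class (197 counted steps), the median shift is -1.7 kcal/mol, with eight of ten between -3.2 kcal/mol and -0.1 kcal/mol; this step is among those counted and lies inside that span. For a further step in this class, the estimate of the reaction energy at B3LYP-D3(BJ)/def2-SVP is the value at B3LYP/def2-SVP less 1.7 kcal/mol; the margin is 1.6 kcal/mol, that span's farthest reach from its median; that margin is on the change of level alone. On this step: -17.7 kcal/mol less 1.7 kcal/mol gives -19.4 kcal/mol; the value computed at B3LYP-D3(BJ)/def2-SVP is -19.8 kcal/mol; the difference, 0.4 kcal/mol, is inside the margin.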